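I start with what the forecaster could see: the two drawn structures, the list of bonds that change, the boat shape that was asked for. It could see no energy, no length, no bond order. Everything else had to be reasoned out.

I read the reactant myself, `COC(=O)C[C:8](=[CH2:9])[CH2:1][O:4][C:3](OC)=[CH2:6]`. O4 links the methylene C1 to C3. C3 carries a methoxy group and a double bond to the methylene C6. C1 hangs on C8, and C8 is doubly bonded to the methylene C9. C8 also bears the side chain that ends in a methyl ester. The product is `COC(=O)C[C:8]([CH2:9][CH2:6][C:3](OC)=[O:4])=[CH2:1]`. Six atoms take part: C6, C3, O4, C1, C8, C9. C6-C9 forms. O4-C1 breaks. C3-O4 rises to a double bond, and C1-C8 rises to a double bond. C6-C3 drops to a single bond, and C8-C9 drops to a single bond. The reacting atoms form a ring of six atoms at the saddle point, in the boat shape.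

Now the forecaster's line of thought. The forecaster reasoned that the methoxy group on C3 would feed the carbonyl as it forms. It reasoned that this should bring the barrier down relative to the bare parent ether, and that both partial bonds should stretch out. The forecaster thought the ester side chain on C8 would matter only slightly. The forecaster argued that the boat would cost extra energy over the chair, and it expected the barrier to be pushed back up by that. For the look of the saddle point, the forecaster judged that it should be neither early nor late.

I go to the geometry. I take the forming bond as my opening question. The optimised saddle point has C6-C9 at 2.54 Å at the transition state. On this distance, the forecast of 2.25 Å for C6-C9 is 0.29 Å shorter than the calculated value. Then the ether bond that has to go. It starts as O4-C1 at 1.42 Å at the reactant end of the path, and I find O4-C1 at 1.87 Å at the transition state. The forecast of 2.00 Å for O4-C1 is 0.13 Å longer than the calculated value and counts as a hit.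

Next I need the height of the climb. A convention for that: barriers are counted from the reactant at its lowest located minimum; unless something else is named they are given in electronic energy with zero-point energy, in the gas phase, at PBE0-D3(BJ)/def2-TZVP//B3LYP-D3(BJ)/def2-SVP. I check several functionals on one geometry, and on the geometries optimised at B3LYP-D3(BJ)/def2-SVP, the saddle point's and those of the minima on both sides, the barrier in electronic energy with zero-point energy above the reactant at its lowest located minimum in the gas phase comes to 21.4 kcal/mol at B3LYP-D3(BJ)/def2-SVP, 21.8 kcal/mol at B3LYP/6-31G(d), 26.5 kcal/mol at M06-2X/6-311+G(d,p), 27.5 kcal/mol at M06-2X/def2-TZVP and 23.0 kcal/mol at PBE0-D3(BJ)/def2-TZVP. For the climb itself, the blind forecast of 31.0 kcal/mol for the barrier in electronic energy with zero-point energy above the reactant at its lowest located minimum at PBE0-D3(BJ)/def2-TZVP//B3LYP-D3(BJ)/def2-SVP in the gas phase lies 8.0 kcal/mol over the calculated value.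

What remains is where the saddle point sits along the way. I need bond orders for that, and a word on what they mean: the charges are IAO charges and the bond orders are of Wiberg's kind, in the IAO basis, at B3LYP-D3(BJ)/def2-SVP. I take the two sigma bonds one at a time. C6-C9 has covered 25% of the way to its product bond order at the transition state. O4-C1 has covered 49% of the way to its product bond order. I also want the pair as one figure, and on average the two forming and breaking bonds stand at 37% of their change in bond order. As to position along the path, the blind forecast that the transition state would be central does not hold: this is an early transition state.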